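On the board we have the reactant side as drawn: a chain of two imine groups, carbon joined to carbon, where the inner imine carbon also carries a hydrazine nitrogen with a methyl group and an amino group. The whole step is `[H]/N=[C:3](/[CH:8]=[N:1]\[H])[N:5](C)N>>C[N:5](N)[NH:1][CH:8]=[C:3]=N`. In it N5-N1 forms and N5-C3 breaks, and the reacting atoms make a ring of four atoms at the transition state.

Atom by atom, the IAO charge, at B3LYP-D3(BJ)/def2-SVP, in e at the reactant end of the path, then at the transition state, then at the product end: N5 -0.13, 0.03, -0.06; C3 0.20, 0.20, 0.15; C8 0.03, -0.27, -0.18; N1 -0.39, -0.32, -0.28.

C8 is the carbon of the terminal imine group, the one that bears a hydrogen and sits between the inner imine carbon and the outer imine nitrogen, and on the way to the transition state C8 has become more negative by 0.30 e: the largest such shift among the labelled atoms. N5 is the methyl-bearing nitrogen of the hydrazine group, the atom that travels along the chain, and the largest shift toward positive charge among the labelled atoms on the way to the transition state is N5's: 0.16 e.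

Bond by bond, the Wiberg order (IAO basis, at B3LYP-D3(BJ)/def2-SVP) at the reactant end of the path, the transition state, the product end: N5-N1 0.01, 0.62, 1.00; N5-C3 1.11, 0.73, 0.01; C3-C8 0.98, 1.36, 1.74; C8-N1 1.97, 1.21, 1.05.

We look at the two bonds that end at the migrating nitrogen N5, one to the imine carbon it leaves and one to the imine nitrogen it reaches: among the bonds that form or break the one furthest along at the transition state is N5-N1, which forms, at 62% of its change in bond order; the one least far along is N5-C3, which breaks, at 34%.

The synchronicity at the transition state is 0.71: it is counted only over the bonds that form or break (N5-N1 and N5-C3), not over those that only change their order, and 1 would mean that all of them have gone through the same share of their change in bond order.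

Added up over the changing bonds that end at one atom, the Wiberg orders at the reactant end of the path, at the transition state and at the product end come to: C8 (C3-C8 and C8-N1): 2.95, 2.57, 2.79, lowest at the transition state; N5 (N5-N1 and N5-C3): 1.12, 1.35, 1.01, highest at the transition state.

For this walk of the hydrazine nitrogen N5 through the ring of four atoms, the calculation arrives at a barrier in electronic energy above the minimum at the reactant end of the path at ωB97M-V/def2-TZVP//B3LYP-D3(BJ)/def2-SVP in the gas phase that comes to 85.4 kcal/mol.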